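Two bonds have to be made in `[CH2:4]=[N+:5]=[N-:3].CCO[C:9]1=[CH:7]CCCC1>>CCO[C@:9]12CCCC[C@H:7]1[CH2:4][N:5]=[N:3]2`: C4-C7 and N3-C9. On the left stand two molecules. The diazo compound `[CH2:4]=[N+:5]=[N-:3]` has C4 as its carbon, N3 as its terminal nitrogen and N5 as the central nitrogen bonded to both. The alkene `CCO[C:9]1=[CH:7]CCCC1` is a six-membered carbocycle with one ring double bond, C7-C9. C9 carries the ethoxy group through its oxygen, and C7 carries one hydrogen. C4-C7 joins the diazo carbon to the ring carbon with the hydrogen, and N3-C9 joins the terminal nitrogen to the ring carbon with the ethoxy group.

The step drawn here, read from left to right, is a 1,3-dipolar cycloaddition of a diazo compound to an alkene.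

Besides these two new bonds, C7-C9 drops to a single bond and C4-N5 drops to a single bond. N5-N3 is drawn double on both sides of the arrow. The right-hand side, `CCO[C@:9]12CCCC[C@H:7]1[CH2:4][N:5]=[N:3]2`, holds a five-membered ring of C4, N5, N3, C9 and C7, fused to the six-membered carbocycle through C7-C9. C9 now holds the ethoxy group and N3 on one carbon, and C4 has become a ring methylene between C7 and N5. The remaining four ring carbons of the carbocycle and the ethyl part of the ethoxy group are drawn alike on both sides.

Throughout, the level is B3LYP-D3(BJ)/def2-SVP in the gas phase, the energies are given in electronic energy and a barrier is counted from the complex of the two partners, unless something else is named. By bond order is meant the Wiberg bond order in the IAO basis, by charge the IAO charge.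

The atoms to look at along the path are C4 and C7 on one side and N3 and C9 on the other. In the calculation, the point at 25% of the stretch of the path in which the bonds change has an electronic energy at B3LYP-D3(BJ)/def2-SVP in the gas phase of 22.4 kcal/mol above the complex of the two partners, with 2.29 Å for C4-C7 (bond order 0.26), 2.43 Å for N3-C9 (0.18).

Where does the transition state lie? The transition state is reached at 32% of the stretch of the path in which the bonds change.

How high does the saddle point stand? The calculation gives a barrier that comes to 23.1 kcal/mol in electronic energy above the complex of the two partners at B3LYP-D3(BJ)/def2-SVP in the gas phase. Beside it stands a barrier that comes to 25.4 kcal/mol in electronic energy above the complex of the two partners at ωB97M-V/def2-TZVP//B3LYP-D3(BJ)/def2-SVP in the gas phase.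

Is this transition state early or late? Early or late is judged here by the bond orders: on average the two forming bonds have come 32% of their way at the transition state (early under 40%, late over 60%), which makes it early; the place on the way, in per cent of the stretch, is a second measure. The path runs in one stage.

What do C4-C7 and N3-C9 look like beyond the saddle point? The point at 51% of the stretch of the path in which the bonds change has an electronic energy at B3LYP-D3(BJ)/def2-SVP in the gas phase of 16.6 kcal/mol above the complex of the two partners, with 1.97 Å for C4-C7 (bond order 0.68), 2.21 Å for N3-C9 (0.46).

From the point at 51% of that stretch the energy has 43.4 kcal/mol yet to fall to the minimum at the product end of the path. The step has a reaction energy that comes to -26.8 kcal/mol in electronic energy between the minima at the two ends of the path at B3LYP-D3(BJ)/def2-SVP in the gas phase. B3LYP-D3(BJ)/def2-SVP puts this step's reaction energy too high: on the same geometries ωB97M-V/def2-TZVP gives -35.1 kcal/mol.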